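How far does the barrier for this methyl shift differ from one level of theory to another?

Good question, and the structures come first. The step as drawn is `C=[C:9]=[C:8](C)[O:2][C:5](C)(C)[CH3:4]>>C=[C:9](/[C:8](C)=[O+:2]\[C-:5](C)C)[CH3:4]`. On the left, C9 is the middle carbon of two double bonds in a row: one runs to a terminal methylene group, the other to C8. C8 carries a methyl group and the ether oxygen O2, and O2 leads on to C5, which bears three methyl groups, C4 among them. So the reacting atoms form a chain: C9, C8, O2, C5, C4. On the right, C4 is bonded to C9: the C4-C9 bond forms and the C5-C4 bond breaks. C8-C9 drops to a single bond, O2-C8 rises to a double bond, O2 is drawn with a positive charge and C5 with a negative one.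

The saddle point between these two structures and the minima on both sides were optimised at B3LYP-D3(BJ)/def2-SVP in the gas phase. Every other level here is a single point on those geometries. Two things are open. How high is the barrier for moving C4 from C5 to C9? And how far apart do the levels put it?

Energies are given in electronic energy at B3LYP-D3(BJ)/def2-SVP in the gas phase, unless something else is named, and a barrier is counted from the minimum at the reactant end of the path. For the transfer of C4 to C9, the calculation gives a 67.6 kcal/mol barrier in electronic energy above the minimum at the reactant end of the path at B3LYP-D3(BJ)/def2-SVP in the gas phase.

Now the single points, one level at a time. The opening single point assigns this methyl transfer a 69.0 kcal/mol barrier in electronic energy above the minimum at the reactant end of the path at B3LYP/def2-SVP//B3LYP-D3(BJ)/def2-SVP in the gas phase. The next one assigns the same transfer a 71.6 kcal/mol barrier in electronic energy above the minimum at the reactant end of the path at M06-2X/def2-TZVP//B3LYP-D3(BJ)/def2-SVP in the gas phase. The last one returns a 71.5 kcal/mol barrier in electronic energy above the minimum at the reactant end of the path at ωB97M-V/def2-TZVP//B3LYP-D3(BJ)/def2-SVP in the gas phase.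

What about the product end of the path? The optimised structures come with a 29.4 kcal/mol reaction energy in electronic energy between the minima at the two ends of the path at B3LYP-D3(BJ)/def2-SVP in the gas phase. The opening single point yields a 29.8 kcal/mol reaction energy in electronic energy between the minima at the two ends of the path at B3LYP/def2-SVP//B3LYP-D3(BJ)/def2-SVP in the gas phase. The next one yields a 38.3 kcal/mol reaction energy in electronic energy between the minima at the two ends of the path at M06-2X/def2-TZVP//B3LYP-D3(BJ)/def2-SVP in the gas phase. The last one yields a 41.3 kcal/mol reaction energy in electronic energy between the minima at the two ends of the path at ωB97M-V/def2-TZVP//B3LYP-D3(BJ)/def2-SVP in the gas phase.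

Finally, what separates each single point from the barrier of the optimisation itself? Taking them in the same order, going from B3LYP-D3(BJ)/def2-SVP to B3LYP/def2-SVP//B3LYP-D3(BJ)/def2-SVP, in electronic energy in the gas phase, raises the barrier, counted from the minimum at the reactant end of the path, by 1.4 kcal/mol. Next, going from B3LYP-D3(BJ)/def2-SVP to M06-2X/def2-TZVP//B3LYP-D3(BJ)/def2-SVP, in electronic energy in the gas phase, raises the barrier, counted from the minimum at the reactant end of the path, by 3.9 kcal/mol. And for the last one, going from B3LYP-D3(BJ)/def2-SVP to ωB97M-V/def2-TZVP//B3LYP-D3(BJ)/def2-SVP, in electronic energy in the gas phase, raises the barrier, counted from the minimum at the reactant end of the path, by 3.9 kcal/mol.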